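Student: How high is the barrier of `CN(C)C(=O)[CH:8]=[N+:2]=[N-:1].FC(F)C[C:6]#[CH:7]>>CN(C)C(=O)[C@@H:8]1[N:2]=[N:1][C:6](CC(F)F)=[CH:7]1`, and how far does that number depend on the level of theory?

Tutor: Start with the bonds. C8-C7 forms, and N1-C6 forms; these two new bonds join the two molecules. No connection between atoms is cut outright. What changes is the bonding inside each partner. C8-N2 drops to a single bond. C7-C6, drawn as a triple bond in the reactant, drops to a double bond. The drawn product has a ring of five atoms, running C8, N2, N1, C6, C7, with the dimethylamide group on C8 and the difluoroethyl chain on C6. The step drawn here, read from left to right, is a 1,3-dipolar cycloaddition of a diazo compound to an alkyne.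

At the saddle point the reacting atoms form a ring of five atoms, and the non-reacting carbonyl group on C8 is s-trans. This saddle point and the minima on both sides were optimised at B3LYP-D3(BJ)/def2-SVP, and each other level here is a single point on those geometries. That leaves two open questions. How high is the barrier at each level? And how far does each single point shift it against the level of the geometries?

Barriers are counted from the separated molecules; unless something else is named they are given in electronic energy, in the gas phase, at B3LYP-D3(BJ)/def2-SVP. Begin with the level of the geometries, where the calculation gives a barrier in electronic energy above the separated molecules at B3LYP-D3(BJ)/def2-SVP in the gas phase that comes to 15.2 kcal/mol. For the whole step, read from left to right, it has a reaction energy in electronic energy between the separate, relaxed molecules of the two sides at B3LYP-D3(BJ)/def2-SVP in the gas phase that comes to -50.9 kcal/mol.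

Now take the first single point, M06-2X/def2-TZVP. Here the step has a barrier in electronic energy above the separated molecules at M06-2X/def2-TZVP//B3LYP-D3(BJ)/def2-SVP in the gas phase that comes to 21.5 kcal/mol. The whole step comes out with a reaction energy in electronic energy between the separate, relaxed molecules of the two sides at M06-2X/def2-TZVP//B3LYP-D3(BJ)/def2-SVP in the gas phase that comes to -46.6 kcal/mol. Set against B3LYP-D3(BJ)/def2-SVP, M06-2X/def2-TZVP//B3LYP-D3(BJ)/def2-SVP raises the barrier, counted from the separated molecules, by 6.3 kcal/mol, both in electronic energy in the gas phase.

The second single point is ωB97X-D/6-311+G(d,p). Its result for the step is a barrier in electronic energy above the separated molecules at ωB97X-D/6-311+G(d,p)//B3LYP-D3(BJ)/def2-SVP in the gas phase that comes to 19.7 kcal/mol. From left to right it yields a reaction energy in electronic energy between the separate, relaxed molecules of the two sides at ωB97X-D/6-311+G(d,p)//B3LYP-D3(BJ)/def2-SVP in the gas phase that comes to -52.7 kcal/mol. Set against B3LYP-D3(BJ)/def2-SVP, ωB97X-D/6-311+G(d,p)//B3LYP-D3(BJ)/def2-SVP raises the barrier, counted from the separated molecules, by 4.5 kcal/mol, both in electronic energy in the gas phase.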